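`CO[C:7]1=[C:9]([Si](C)(C)C)[CH2:2][S:5](=O)(=O)[CH2:3]1>>CO[C:7]([C:9]([Si](C)(C)C)=[CH2:2])=[CH2:3].O=[S:5]=O`

`CO[C:7]1=[C:9](Cl)[CH2:2][S:5](=O)(=O)[CH2:3]1>>CO[C:7]([C:9](Cl)=[CH2:2])=[CH2:3].O=[S:5]=O`

Read from left to right, both reactions drawn here are of one class: each is a cheletropic loss of sulfur dioxide from a 3-sulfolene to a diene.

The single change between the two structures is the group on C9: the trimethylsilyl member has a trimethylsilyl group there, the chloro member a chlorine atom. Everything else in the drawing is shared. Each starting molecule is a five-membered ring of four carbon atoms and one sulfur atom, and the sulfur carries two oxygen atoms. C7 bears a methoxy group and is joined to C9 by the ring's double bond. C2 and C3 are the ring's two methylene carbons, one on each side of S5. In both reactions C2-S5 breaks and C3-S5 breaks, and the sulfur leaves with its two oxygens. Among the ring carbons, C2-C9 rises to a double bond, C7-C3 rises to a double bond, and C9-C7 drops to a single bond. The changed group sits right on C9, an atom in two of those carbon-carbon bonds, next to C2 and two bonds away from S5. Its own bond to C9 stays intact. The products are sulfur dioxide and an open-chain diene with two methylene ends, the methoxy group on C7 and the trimethylsilyl group or the chlorine atom on C9.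

For either member a barrier is the height above the reactant at its lowest located minimum; electronic energy and the gas phase hold for every barrier here; a gap is called only where it is larger than 1.0 kcal/mol; each structure is the one optimised at B3LYP-D3(BJ)/def2-SVP, whatever the level of its energy. The trimethylsilyl member's barrier stands at 17.5 kcal/mol and the chloro member's at 18.8 kcal/mol at B3LYP/def2-SVP: the two lie 1.3 kcal/mol apart, and the trimethylsilyl member has the lower barrier. At B3LYP-D3(BJ)/def2-SVP, the trimethylsilyl member has a barrier of 16.4 kcal/mol and the chloro member one of 19.2 kcal/mol; the gap is 2.8 kcal/mol, and the lower barrier is the trimethylsilyl member's. Between B3LYP/def2-SVP and B3LYP-D3(BJ)/def2-SVP the two barriers move by -1.1 kcal/mol (the trimethylsilyl member) and +0.4 kcal/mol (the chloro member); the gap, the chloro member's barrier less the trimethylsilyl member's, goes from +1.3 kcal/mol to +2.8 kcal/mol: a move of 1.5 kcal/mol. For the 397 pairs counted in this class, which 293 reactions make up, a single barrier moves by a median of 0.7 kcal/mol, the gap of a pair by a median of 0.5 kcal/mol, signs left aside; eight of ten gaps keep within 1.1 kcal/mol; counted over the 246 pairs whose gap is called at B3LYP/def2-SVP: the same order at B3LYP-D3(BJ)/def2-SVP in 192, the other order in none, too close to call in 54; this pair is among those counted. Should a further pair of this class come up, take the gap at B3LYP/def2-SVP as the estimate of the gap at B3LYP-D3(BJ)/def2-SVP, usually to within 1.1 kcal/mol; the barriers themselves move somewhat further: 0.7 kcal/mol in the median against 0.5 kcal/mol, less than twice as far; none of these numbers says how accurate either level is. With 1.5 kcal/mol, the move of this pair's gap lies beyond the 1.1 kcal/mol that eight of ten keep; and the order stands: the lower barrier is the trimethylsilyl member's at B3LYP/def2-SVP and at B3LYP-D3(BJ)/def2-SVP.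

How often such an estimate holds was counted on some computed cases of the class; for further cases it may hold less often.

On the same geometries the more reliable ωB97M-V/def2-TZVP gives barriers of 30.6 kcal/mol for the trimethylsilyl member and 32.1 kcal/mol for the chloro member.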